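`C[Se@@:5](=[O:8])[C@H:7]1CCC[CH2:1]1`

A methyl group, the oxygen O8 and the ring carbon C7 sit on the selenium atom Se5 in the reactant `C[Se@@](=O)C1CCCC1`. The step as drawn, with labels on the reacting atoms, is `C[Se@@:5](=[O:8])[C@H:7]1CCC[CH2:1]1>>C[Se:5][OH:8].C1C[CH:7]=[CH:1]C1`. As drawn, from left to right, this step is a selenoxide syn elimination. The carbon framework of the reactant is a saturated five-membered ring, attached to selenium at a single point. C7 is that point of attachment: besides Se5 it carries one hydrogen and two ring neighbours. One of those neighbours is C1, a ring methylene carbon, and H1 is one of its two hydrogens. The other three ring atoms are methylene carbons without labels, and the methyl group on Se5 also has no label. The drawing gives Se5 a defined configuration and places no formal charge on any atom. O8 is bonded to Se5 alone, by a bond drawn double, and bears no hydrogen. Three groups on selenium and one hydrogen on the neighbouring ring carbon are thus the whole reacting site. H1 passes from carbon to oxygen: H1-C1 breaks and H1-O8 forms. In the same step C7-Se5 breaks, which separates selenium from the ring, and C1-C7 rises to a double bond. Two molecules result. One is the ring `[CH:1]1=[CH:7]CCC1`, whose new feature is the double bond between C1 and C7, each now bearing one hydrogen. The other is `C[Se:5][OH:8]`, in which Se5 keeps its methyl group and O8, singly bonded to selenium, now bears H1 as a hydroxyl group. Counted from the reactant at its lowest located minimum: electronic energies, gas phase, geometries from B3LYP-D3(BJ)/def2-SVP throughout. At B3LYP-D3(BJ)/def2-SVP this step's barrier is 16.9 kcal/mol, at B3LYP-D3(BJ)/def2-TZVP 19.7 kcal/mol: a move by +2.8 kcal/mol. The 35 steps of its class computed alike show +2.8 kcal/mol in the median for that change, eight of ten between +1.9 kcal/mol and +3.3 kcal/mol: this step lies inside that span. What to allow for on a next step of this class computed alike: 0.9 kcal/mol around the barrier at B3LYP-D3(BJ)/def2-SVP with the class's median added, as in eight of ten or more of these steps. On this step itself 16.9 kcal/mol with the median added gives 19.7 kcal/mol, 0.0 kcal/mol from the 19.7 kcal/mol at B3LYP-D3(BJ)/def2-TZVP: within that allowance; with nothing added the two barriers lie 2.8 kcal/mol apart; this step is one of the 35 steps counted.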